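How high is the barrier when this amide turns over, and what else has to move on the way? Here is the molecule: `c1cc[cH:3][c:2](c1F)[N:1]([C:6](=[O:7])C#C)[C@H:5]([C:8](=[O:9])[NH:4]C1CCCCC1)c1c(cccc1)F`. The origin of geometries and energies is a neural network potential named OrbMol v2. Read the drawing outward from N1, which carries three groups. The first is the carbonyl carbon C6, bearing O7 and a terminal alkyne. The second is the ring carbon C2 of a fluorophenyl ring, with the fluorine on a ring carbon beside C2. The third is C5, a stereocentre that holds a fluorophenyl ring of its own and the amide carbon C8. That carbon bears O9 and a nitrogen, and this nitrogen carries H4 and a cyclohexyl ring. Start and end have the same bonds, and the whole story lies in their arrangement. The motion is a turn around the bond from carbon to nitrogen of an N-aryl amide.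

The drawing leaves several things open. Which atom sits on the side of O7 at each end of the turn? Does N1 keep its shape at the top of the climb, and what becomes of the bonds at C6? Does H4 stay in contact with O7? Do the ring on N1 and the arm on C5 stay still?

Begin with the frame of the turn. The side of O7 is held by C5 in the form it leaves and by C2 in the form it reaches. The torsion O7-C6-N1-C5 reads 74° at the saddle point, against about 5° in the form it leaves and about 175° in the form it reaches, and the torsion O7-C6-N1-C2 is about 180° in the form it leaves, -69° in the transition structure and about 5° in the form it reaches. At the transition state C5 and C2 straddle the carbonyl plane and lean toward O7.

Next come the atoms at the heart of the motion. At the transition state C6-N1 stands at 1.43 Å; it is 1.36 Å in the form it leaves and 1.37 Å in the form it reaches. At the transition state C6-O7 comes to 1.20 Å; it is 1.22 Å in the form it leaves and 1.21 Å in the form it reaches. The sum of the three bond angles at N1 is 360° in the form it leaves, about 345° in the transition state and 359° in the form it reaches.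

Then look outward to the neighbours. The contact H4···O7 runs from 2.2 Å in the form it leaves to 3.5 Å at the saddle and to 5.6 Å in the form it reaches. A turn about N1-C2 comes with the motion. In the form it leaves the tilt about N1-C2, counted from flat, is about 75°, at the transition state about 50°, in the form it reaches about 80°. The group joined through C5-C8 turns as well. The torsion angle N1-C5-C8-O9 goes from about -90° through -60° in the transition structure to about -25°.

That leaves the energies. Counting starts at the starting minimum, in gas-phase electronic energy. The turn takes a climb of 22.7 kcal/mol to the saddle point. The path was traced from one starting conformer. The step ends 3.2 kcal/mol above its start. Only one of the two ways over the top was followed. The last figure for your notes is 19.5 kcal/mol for the reverse step. The potential approximates ωB97M-V/def2-TZVPD.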